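`CC(C)[C:6]#[N+:9][O-:3].CC[C:7]#[C:1]C>>CC[c:7]1[c:6](C(C)C)[n:9][o:3][c:1]1C`

`CC(C)[C:6]#[N+:9][O-:3].C[C:1]#[C:7]CO>>CC(C)[c:6]1[n:9][o:3][c:1](C)[c:7]1CO`

Each of the two reactions drawn here, read from left to right, is a 1,3-dipolar cycloaddition of a nitrile oxide to an alkyne.

Swap one group on the alkyne and you go from one drawing to the other: the ethyl member carries an ethyl group on C7, and the hydroxymethyl member carries a hydroxymethyl group on that same atom. Everything else is shared. Both alkynes have a methyl group on C1, the other end of the triple bond C7-C1. Both reactions use the same nitrile oxide, `CC(C)[C:6]#[N+:9][O-:3]`, whose chain runs C6, N9, O3, with an isopropyl group on C6, a positive charge drawn on N9 and a negative charge on O3. Two new bonds form in each reaction: C6-C7 joins the nitrile oxide carbon to C7, the alkyne carbon that bears the changed group, so that group sits directly on an atom of a new bond. O3-C1 joins the oxygen to the alkyne carbon that bears the methyl group. No bond is drawn as breaking. C6-N9 and C7-C1 are triple bonds in the reactants and bonds of the ring in the product. Each product is an isoxazole, a ring of five atoms in the order C7, C6, N9, O3, C1, with the isopropyl group on C6, the methyl group on C1 and the ethyl or hydroxymethyl group on C7.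

One set of geometries, from B3LYP-D3(BJ)/def2-SVP, serves both kinds of energy, and the harmonic frequencies come from there too; two barriers that lie 1.0 kcal/mol or less apart count as too close to call; all barriers here come from one level, B3LYP-D3(BJ)/def2-SVP, in the gas phase; both members' barriers are counted from the separated molecules; 298.15 K and 1 atm, ideal gas, are the conditions of the free energies; two freely moving molecules have become one body at the saddle point, which trades translation and rotation for vibration, and the free energy counts this trade where the electronic energy does not.

The ethyl member comes to a barrier of 12.1 kcal/mol in electronic energy, the hydroxymethyl member to one of 10.6 kcal/mol; the hydroxymethyl member's is the lower by 1.5 kcal/mol.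

The barriers in free energy are 27.7 kcal/mol for the ethyl member and 25.2 kcal/mol for the hydroxymethyl member; the hydroxymethyl member's is the lower by 2.5 kcal/mol.

The change from electronic energy to free energy moves the ethyl member's barrier by +15.6 kcal/mol and the hydroxymethyl member's by +14.6 kcal/mol; taken as the hydroxymethyl member's barrier less the ethyl member's, the gap is -1.5 kcal/mol in electronic energy and -2.5 kcal/mol in free energy, a move of 1.0 kcal/mol.

Over 182 counted pairs, made of 139 reactions of this class, the same change of the kind of energy moves a barrier by 12.2 kcal/mol in the median and a pair's gap by 0.6 kcal/mol, sizes without sign; eight of ten gaps move by 1.2 kcal/mol or less; among the 99 pairs with a called gap in electronic energy the order is the same in free energy for 81, the other way round for 1 and too close to call for 17; the count takes in this pair too.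

As for a further pair of this class, take the gap in electronic energy as the estimate of the gap in free energy, usually to within 1.2 kcal/mol; against a gap's 0.6 kcal/mol, a barrier's own median move is 12.2 kcal/mol: twice as much or more; the 1.2 kcal/mol comes from the spread of the gaps' moves and says nothing of the error of the harmonic treatment.

The gap of this pair moves by 1.0 kcal/mol, which lies within the 1.2 kcal/mol that covers eight cases of ten; the order of the two holds, with the hydroxymethyl member the lower in electronic energy as in free energy.

How often such an estimate holds was counted on some computed cases of the class; for further cases it may hold less often.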